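`C[C:9](C)=[N+:3]=[N-:4].C[C:8]#[C:1]CC#N`

Five atoms make up the ring in which the bonds change: C9, N3 and N4 from one molecule, C1 and C8 from the other. The reaction as drawn is `C[C:9](C)=[N+:3]=[N-:4].C[C:8]#[C:1]CC#N>>C[C:9]1(C)[N:3]=[N:4][C:1](CC#N)=[C:8]1C`. The step drawn here, read from left to right, is a 1,3-dipolar cycloaddition of a diazo compound to an alkyne.

The diazo compound `C[C:9](C)=[N+:3]=[N-:4]` has C9 carrying two methyl groups and joined by a double bond to N3, which bears a formal positive charge. N3 is in turn joined by a double bond to the terminal atom N4, which bears a formal negative charge. The alkyne `C[C:8]#[C:1]CC#N` has a triple bond between C8 and C1. C8 carries a methyl group, and C1 carries a methylene group that ends in a cyano group. That cyano group lies outside the ring of atoms named above, and its atoms have no labels.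

The product `C[C:9]1(C)[N:3]=[N:4][C:1](CC#N)=[C:8]1C` has a five-membered ring of C9, N3, N4, C1 and C8. C9 keeps both its methyl groups and is now bonded to C8 as well as to N3. N3 and N4 are joined by a double bond, as are C1 and C8, and the formal charges are gone.

Two bonds form, C9-C8 and N4-C1. C9-N3 drops to a single bond. C8-C1 is drawn triple on the left and double on the right. No bond breaks in the drawing.

What the drawings leave open is the energy of the path and the place of its highest point. Unless the sentence names something else, read every energy as electronic energy at B3LYP-D3(BJ)/def2-SVP in the gas phase and every barrier as measured from the complex of the two partners. Bond orders are Wiberg bond orders in the IAO basis.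

The atoms to look at are C9 with C8 and N4 with C1, the pairs of the two new bonds. Once 1% of the stretch of the path in which the bonds change lies behind, the electronic energy at B3LYP-D3(BJ)/def2-SVP in the gas phase has come to 9.4 kcal/mol above the complex of the two partners; C9-C8 measures 2.71 Å (bond order 0.06), N4-C1 measures 2.59 Å (0.06).

Where does the transition state lie? The transition state is reached at 31% of the stretch of the path in which the bonds change.

How high does the path stand at that point? The calculation finds a barrier of 15.4 kcal/mol at B3LYP-D3(BJ)/def2-SVP in the gas phase, in electronic energy, above the complex of the two partners; next to it stands a barrier of 16.7 kcal/mol at ωB97M-V/def2-TZVP//B3LYP-D3(BJ)/def2-SVP in the gas phase, in electronic energy, above the complex of the two partners.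

How far have the two forming bonds come at the transition state? At the transition state the two forming bonds stand, on average, at 24% of their change in bond order; under 40% counts as early and over 60% as late, so it is early; the per cent of the stretch measures something else, the place on the way. The path has a single stage.

C9 and C8, with N4 and C1, are again the atoms to look at. Once 74% of the stretch of the path in which the bonds change lies behind, the electronic energy at B3LYP-D3(BJ)/def2-SVP in the gas phase has come to 13.6 kcal/mol below the complex of the two partners; C9-C8 measures 1.81 Å (bond order 0.82), N4-C1 measures 1.83 Å (0.76).

At 74% of that stretch the path is not yet at its end: the energy there lies 38.6 kcal/mol above the minimum at the product end of the path. The step has a -52.2 kcal/mol reaction energy at B3LYP-D3(BJ)/def2-SVP in the gas phase, in electronic energy, between the minima at the two ends of the path.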